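`C[C:4]([CH3:5])=[C:2](C)[CH-:9][N+:8]#[C:3]c1ccc(C#N)cc1>>C[C:4](=[CH2:5])/[C:2](C)=[CH:9]\[N:8]=[CH:3]\c1ccc(C#N)cc1`

`C[C:4]([CH3:5])=[C:2](C)[CH-:9][N+:8]#[C:3]C#N>>C[C:4](=[CH2:5])/[C:2](C)=[CH:9]\[N:8]=[CH:3]\C#N`

Read from left to right, both reactions drawn here are of one class: each is a [1,6] shift of hydrogen from a methyl group, cis to the dipole on the far carbon of the vinyl group, to the nitrile carbon of a C-vinyl nitrile ylide, giving a 2-azatriene.

The 4-cyanophenyl member and the cyano member share one reacting skeleton. In each reactant, C3 is triply bonded to N8, which carries a positive formal charge. The neighbouring atom C9 bears one hydrogen and a negative formal charge. C9 is joined to C2, which bears a methyl group and is double-bonded to C4. C4 bears two methyl groups, and the one that reacts is C5, with its hydrogen H5.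

In both reactions one bond breaks, H5-C5, and one forms, H5-C3. C5-C4 rises to a double bond, C4-C2 drops to a single bond, and C2-C9 rises to a double bond. The link between nitrogen and the nitrile carbon is drawn triple in the reactant and double in the product, and the product carries no formal charges.

The one group that is changed is the substituent on C3. The 4-cyanophenyl member has a benzene ring there, bound through a ring carbon and bearing a cyano group para to C3. The cyano member has a cyano group there, bound through its carbon. This substituent stands on an atom that gains a bond.

Each product is an open-chain azatriene: C5 is a methylene end on C4, C2 is double-bonded to C9, C9 is single-bonded to N8, and C3 bears the former H5 and the varied group.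

Both members' barriers are counted from the reactant at its lowest located minimum; all barriers here are electronic energies in the gas phase; gaps of 1.0 kcal/mol or less are left uncalled; both levels use one set of geometries, optimised at B3LYP-D3(BJ)/def2-SVP.

For the 4-cyanophenyl member the barrier at B3LYP-D3(BJ)/def2-SVP is 11.4 kcal/mol, for the cyano member it is 13.9 kcal/mol: the 4-cyanophenyl member has the lower barrier, by 2.5 kcal/mol.

The barriers at B3LYP-D3(BJ)/def2-TZVP are 12.8 kcal/mol for the 4-cyanophenyl member and 15.0 kcal/mol for the cyano member; the gap is 2.2 kcal/mol, and the lower barrier is the 4-cyanophenyl member's.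

The change from B3LYP-D3(BJ)/def2-SVP to B3LYP-D3(BJ)/def2-TZVP moves the 4-cyanophenyl member's barrier by +1.4 kcal/mol and the cyano member's by +1.1 kcal/mol; the gap between the two, counted as the cyano member's barrier less the 4-cyanophenyl member's, changes from +2.5 kcal/mol to +2.2 kcal/mol, by 0.3 kcal/mol.

Among 123 counted pairs that 113 reactions of the class form, by size, the median move is 1.3 kcal/mol for a barrier and 0.3 kcal/mol for a gap, and eight gaps of ten move by 0.6 kcal/mol or less; where the gap is called at B3LYP-D3(BJ)/def2-SVP, in 40 pairs, the order holds at B3LYP-D3(BJ)/def2-TZVP in 31, turns in none and is too close to call in 9; this pair is among those counted.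

With a further pair of the class in view, the gap at B3LYP-D3(BJ)/def2-TZVP is usually found within 0.6 kcal/mol of the gap at B3LYP-D3(BJ)/def2-SVP; a barrier by itself moves by 1.3 kcal/mol in the median, at least twice as far as a gap (0.3 kcal/mol); these numbers leave aside how near either level comes to the truth.

With 0.3 kcal/mol, the move of this pair's gap lies within the allowance of 0.6 kcal/mol; and the order stands: the lower barrier is the 4-cyanophenyl member's at B3LYP-D3(BJ)/def2-SVP and at B3LYP-D3(BJ)/def2-TZVP.

How often such an estimate holds was counted on some computed cases of the class; for further cases it may hold less often.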